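`F[C:2](F)(F)[N+:3]#[C-:7]>>F[C:2](F)(F)[C:7]#[N:3]`

`F[CH:2](F)[N+:3]#[C-:7]>>F[CH:2](F)[C:7]#[N:3]`

Each of the two reactions drawn here, read from left to right, is a rearrangement of an isocyanide to a nitrile.

One change separates the two structures: C2 carries three fluorines in the trifluoromethyl member, and two fluorines and one hydrogen in the difluoromethyl member. Each reactant is a small isocyanide. C2 is bonded to N3, which has a formal positive charge, and N3 is triple-bonded to the terminal carbon C7, which has a formal negative charge. The bond changes are the same in both members: C2-N3 breaks and C2-C7 forms, so C2 passes from the nitrogen to the carbon. The varied group is the one on N3, and its carbon, C2, is itself a reacting atom that loses one bond and gains another. The fluorines and the hydrogen are attached directly to that atom. Each product is a nitrile, with C7 bonded to C2 and triple-bonded to N3, and N3 terminal and uncharged.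

The energies in both media rest on the geometries optimised in the gas phase; no lower barrier is named where the two lie within 1.0 kcal/mol; the numbers compared are electronic energies at B3LYP-D3(BJ)/def2-SVP; either member's barrier starts from the reactant at its lowest located minimum.

The trifluoromethyl member comes to a barrier of 54.0 kcal/mol in the gas phase, the difluoromethyl member to one of 49.2 kcal/mol; the difluoromethyl member's is the lower by 4.8 kcal/mol.

The barriers in a conductor-like polarizable continuum model of acetonitrile are 54.4 kcal/mol for the trifluoromethyl member and 49.3 kcal/mol for the difluoromethyl member: the two lie 5.1 kcal/mol apart, and the difluoromethyl member has the lower barrier.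

The barriers move by +0.4 kcal/mol for the trifluoromethyl member and by +0.1 kcal/mol for the difluoromethyl member between the gas phase and the conductor-like model of acetonitrile; the gap between the two, counted as the difluoromethyl member's barrier less the trifluoromethyl member's, changes from -4.8 kcal/mol to -5.1 kcal/mol, by 0.3 kcal/mol.

Among 134 counted pairs that 132 reactions of the class form, a gap moves by 0.2 kcal/mol in the median where a barrier moves by 0.5 kcal/mol (sizes alone), and by 0.4 kcal/mol or less in eight pairs of ten; where the gap is called in the gas phase, in 17 pairs, the order holds in the conductor-like model of acetonitrile in 9, turns in none and is too close to call in 8; the count takes in this pair too.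

Turning to a further pair of the class, the estimate of the gap in the conductor-like model of acetonitrile is the gap in the gas phase, to within 0.4 kcal/mol in eight cases of ten; against a gap's 0.2 kcal/mol, a barrier's own median move is 0.5 kcal/mol: twice as much or more; none of these numbers says how accurate the continuum model is.

Worked on this pair: a move of 0.3 kcal/mol, within the allowance of 0.4 kcal/mol; the difluoromethyl member has the lower barrier in the gas phase and in the conductor-like model of acetonitrile alike: the order holds.

How often such an estimate holds was counted on some computed cases of the class; for further cases it may hold less often.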